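A: How high is the barrier in this step?

B: Start from the drawing: `[Rh+2:3]<-1<-2<-3<-4(<-[n:5]5c(-c6[cH:1]cncc6)c6c(ccs6)nc5CS(=O)(=O)c5cc(Cl)ccc5)([O:4]C(C(C)(C)C)=[O:2])<-[c]5(C)[c]4(C)[c]3(C)[c-]2(C)[c]15C>>[Rh+2:3]<-1<-2<-3<-4<-5([c:1]6cnccc6-c6[n:5]5c(nc5ccsc65)CS(=O)(c5cccc(c5)Cl)=O)(<-[c]5([c]1(C)[c-]4(C)[c]3([c]52C)C)C)<-[O:4]=C([OH:2])C(C)(C)C` The step is a carbon-hydrogen cleavage at rhodium in which a bound carboxylate takes the hydrogen. In the drawing Rh3-C1 and H1-O2 form while C1-H1 breaks. Behind the energies and geometries stands OrbMol v2, which is a neural network potential.

A: What sits on the metal?

B: In the starting complex Rh3 bears pentamethylcyclopentadienyl and pivalate. N5 of the fused pyrimidine ring holds the metal as well, and C1 belongs to the pyridine ring on the carbon beside N5, which gives a five-membered ring at the finish. A sulfonylmethyl group with a chlorophenyl ring stands on the other carbon beside N5. The start is the form with one carboxylate arm free, and the cost of getting there from the chelate is left out. The system is a cation with one charge, computed without a counterion.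

A: The forecaster had a note on the starting form, the drawing and the kind of step, and no number. Walk me through the thinking.

B: The forecaster took the metal for a cationic, electron-poor half-sandwich centre, with the ring of methyl-bearing carbons leaving room for N5, O4 and the incoming C1. It reasoned that the free oxygen O2 already pointed towards H1, so little reorganisation was needed and no chelate had to open. It judged the five-membered metallacycle favourable, though the two aryl rings had to turn towards one plane against the crowded ring on the metal. C1 sat on an electron-poor pyridine, which in its view made H1 fairly acidic and the new metal-carbon bond strong, at the price of a poorer nucleophile. It counted the tert-butyl group as strengthening O2 as a base and the sulfonylmethyl group as weakening the donation of N5 a little. From all this it settled on a moderate barrier with a concerted, fairly central six-membered arrangement at the top, and on a slightly uphill step, the strong metal-aryl bond offsetting the lost anionic oxygen donor.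

A: And the calculation?

B: OrbMol v2 imitates ωB97M-V/def2-TZVPD; a small network taught at this level on similar steps corrected its electronic energies. Electronic energies include no zero-point energy, while a hydrogen moves in this step. Counting starts at the first minimum, with gas-phase electronic energy. This step has a 4.2 kcal/mol barrier. A single initial conformer lies behind the barrier. The second minimum sits 14.7 kcal/mol below the first. The profile also holds an activation barrier of 18.9 kcal/mol for the way back.

A: How did the forecast fare on the energies?

B: For the barrier the forecast stood at 15.0 kcal/mol, 10.8 kcal/mol too high. The guess of 3.0 kcal/mol for the end minus the start proved 17.7 kcal/mol too high.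

A: And on the geometry?

B: Rh3-C1 stands at 2.23 Å at the top, against 2.71 Å at the outset and 2.02 Å at the finish. For Rh3-C1 at the saddle the forecast stood at 2.21 Å, 0.02 Å too short. At the outset C1-H1 is 1.09 Å, at the top 1.29 Å. The guess for C1-H1 at the saddle point, 1.37 Å, ended up 0.08 Å too long. H1-O2 is 1.34 Å at the top and 0.98 Å at the finish. At the top the angle C1-H1-O2 comes to 166°. Rh3-O4 runs from 2.04 Å through 2.10 Å at the top to 2.16 Å. Rh3-N5 passes from 2.16 Å at the outset to 2.17 Å at the top and to 2.15 Å at the finish. The angle N5-Rh3-C1 is 76° at the top and 78° at the finish. The angle O4-Rh3-C1 is 99° at the top.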